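The forecaster thought on seeing `C/[N+:6]([CH2-:3])=[CH:8]/c1ccccc1.C[C:4]#[CH:5]>>C[N:6]1[CH2:3][C:4](C)=[CH:5][C@H:8]1c1ccccc1` that the molecule on the left should be a high-lying, electron-rich dipole. As drawn, from left to right, this step is a 1,3-dipolar cycloaddition of an azomethine ylide to an alkyne. Partner A is `[CH2-:3]/[N+:6](C)=[CH:8]\c1ccccc1`, which bears C3, N6 and C8, and partner B is `[CH:5]#[C:4]C`, which bears C4 and C5.

Let me read the drawing properly before going on. In partner A, N6 carries a methyl group and is bonded to C3 and C8. C3 is a bare methylene end, and C8 carries a phenyl group and one hydrogen. In partner B, C4 carries a methyl group and C5 carries one hydrogen, with a triple bond between the two. C3 and C8 are the two ends of partner A, and C4 and C5 are the two ends of partner B. The new bonds are C8-C5 and C3-C4, so two bonds form and a five-membered ring closes over N6, C3, C4, C5 and C8. In the drawn product N6 still has its methyl group, the N6-C8 double bond has become a single bond, C4 and C5 are joined by a double bond, and C8 is a stereocentre bearing the phenyl group.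

The forecaster reasoned that the gap from such a dipole to the empty pi orbital of the alkyne would be small. A small gap should mean a low barrier. The phenyl group on C8 was thought to spread the negative charge and temper the reactivity a little. The methyl group on C4 should make the alkyne a little less electrophilic. The forecaster judged that these two groups would keep the barrier from being tiny. It thought that two strong new single bonds in place of two pi bonds would make the step strongly downhill. It inferred from that an early transition state with both forming bonds still long. It reasoned that C3 would be the more carbanionic and less encumbered end of the dipole, so C3-C4 should be the shorter of the two forming bonds. C8-C5 should be the longer one, with the phenyl group on C8.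

Now the calculation, energies to begin with. For the energies, here the level is ωB97M-V/def2-TZVP//B3LYP-D3(BJ)/def2-SVP in the gas phase, energies are told in electronic energy and a barrier is measured from the separated molecules, save where something else is named. Start with the whole step, which comes out with a reaction energy that comes to -84.4 kcal/mol between the separate, relaxed molecules of the two sides, in electronic energy at ωB97M-V/def2-TZVP//B3LYP-D3(BJ)/def2-SVP in the gas phase. How high is the climb on the way there? One figure is a 2.2 kcal/mol barrier above the separated molecules, in electronic energy at B3LYP-D3(BJ)/def2-SVP in the gas phase. On the cost of distortion, the electronic distortion energy of partner A at B3LYP-D3(BJ)/def2-SVP in the gas phase, 7.6 kcal/mol, and that of partner B, 7.7 kcal/mol, are about the same. Against it stands an electronic interaction energy of -13.1 kcal/mol between the two distorted partners at the transition state at B3LYP-D3(BJ)/def2-SVP in the gas phase. The second figure for the climb is a 3.8 kcal/mol barrier above the separated molecules, in electronic energy at ωB97M-V/def2-TZVP//B3LYP-D3(BJ)/def2-SVP in the gas phase. The blind forecast of 11.0 kcal/mol for the barrier in electronic energy above the separated molecules at ωB97M-V/def2-TZVP//B3LYP-D3(BJ)/def2-SVP in the gas phase was 7.2 kcal/mol too high.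

On to the geometry of the saddle point, which has a single imaginary frequency of 371i cm-1. How long are the forming bonds there? I keep them apart here, one at a time. The optimised structure has C8-C5 measuring 2.46 Å at the transition state. The forecast of 2.40 Å for C8-C5 was 0.06 Å too short, which counts as a hit. The other new bond appears as C3-C4 measuring 2.40 Å. The forecast of 2.25 Å for C3-C4 was 0.15 Å too short, which counts as a hit. Set side by side, C3-C4 at the transition state, 2.40 Å, is shorter than C8-C5, 2.46 Å. For comparison, the finished ring has C8-C5 measuring 1.51 Å at the product end of the path and C3-C4 measuring 1.51 Å. In the motion across the saddle, C8-C5 makes up 37% of the stretching of the two forming bonds in the imaginary mode, and C3-C4 makes up 63% of the stretching of the two forming bonds in the imaginary mode.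

Next question for myself: what do charge and bonding look like at that point? For these, the charges are IAO charges and the bond orders are of Wiberg's kind, in the IAO basis, at B3LYP-D3(BJ)/def2-SVP. Between the partners, partner A has given up 0.11 e of charge at the transition state, and partner B has taken up 0.11 e of charge at the transition state. The forming bonds appear as C8-C5 with a bond order of 0.21 at the transition state and C3-C4 with a bond order of 0.24. Inside partner A the calculation has C8-N6 with a bond order of 1.28 and C3-N6 with a bond order of 1.33. Inside partner B stands C5-C4 with a bond order of 2.61. How far have the forming bonds come? C8-C5 has made 21% of its change in bond order, and C3-C4 has made 23% of its change in bond order. The two forming bonds have made 22% of their change in bond order on average. Along the path the bonds change in one stage. At the transition state, C3-C4 and C8-C5 are about equally far along, with a synchronicity of 0.94 at the transition state. As to where the transition state sits on the path, the blind forecast that the transition state would be early holds: the transition state is early.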